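I read the drawing and nothing else yet: `CC/[CH:8]=[N+:3](\C)[CH2-:7].C[C:9](C)=[CH2:2]>>CC[C@H:8]1[N:3](C)[CH2:7][CH2:2][C:9]1(C)C`. On the left stands the three-atom unit C8, N3, C7. C8 carries an ethyl group and one hydrogen. N3 carries a methyl group and the formal positive charge. C7 is a methylene end and carries the formal negative charge. Now the second partner. C9 carries two methyl groups and no hydrogen. C2 is a bare methylene end, joined to C9 by a double bond. So one end of the unit is a substituted carbon, C8, and the other is an unsubstituted one, C7. The alkene shows the same contrast, C9 against C2.

As drawn, from left to right, this step is a 1,3-dipolar cycloaddition of an azomethine ylide to an alkene.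

The right side tells me what has to happen. C8 meets C9, and C7 meets C2. Two bonds form: C8-C9 and C7-C2. C8-N3 drops to a single bond. C9-C2 drops to a single bond. I walk round the drawn product from C8 to N3, to C7, to C2, to C9 and back to C8, so a ring of five atoms closes. N3 keeps its methyl group, C8 keeps its ethyl group, and C9 keeps both methyl groups, now right next to C8. The product carries no formal charges.

What do I want to know? Where does the transition state lie, how high does it stand, and how long are C8-C9 and C7-C2 at the two sides of the stretch in which the bonds change? I fix my terms now. Unless something else is named, an energy here is an electronic energy at B3LYP-D3(BJ)/def2-SVP in the gas phase and a barrier is counted from the complex of the two partners. By bond order is meant the Wiberg bond order in the IAO basis, by charge the IAO charge.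

I start with C8-C9 and C7-C2 on the reactant side of the stretch. 2% into the stretch of the path in which the bonds change, the electronic energy at B3LYP-D3(BJ)/def2-SVP in the gas phase stands at 0.9 kcal/mol above the complex of the two partners; C8-C9 is 2.83 Å long (bond order 0.08), C7-C2 is 2.80 Å long (0.10).

Now the saddle point. Where does the transition state lie? The transition state lies at 29% of the stretch of the path in which the bonds change. How far have the bond changes come at that place? Judged by how far the bond changes have come at the transition state, 21% on average (under 40% early, over 60% late), the transition state is early; the per cent of the stretch says where it lies on the way, which is another measure. How high does it stand? The calculation gives a 2.4 kcal/mol barrier above the complex of the two partners, in electronic energy at B3LYP-D3(BJ)/def2-SVP in the gas phase. Beside it stands a 3.9 kcal/mol barrier above the complex of the two partners, in electronic energy at ωB97M-V/def2-TZVP//B3LYP-D3(BJ)/def2-SVP in the gas phase. Along the path the bonds change in one stage.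

I move on. How long are C8-C9 and C7-C2 at the far side of the stretch? 98% into the stretch of the path in which the bonds change, the electronic energy at B3LYP-D3(BJ)/def2-SVP in the gas phase stands at 46.9 kcal/mol below the complex of the two partners; C8-C9 is 1.81 Å long (bond order 0.86), C7-C2 is 1.60 Å long (0.97). At 98% of that stretch the path is not yet at its end: the energy there lies 12.1 kcal/mol above the minimum at the product end of the path. As computed, the step has a reaction energy of -59.0 kcal/mol between the minima at the two ends of the path, in electronic energy at B3LYP-D3(BJ)/def2-SVP in the gas phase. For steps much like this one the more reliable ωB97M-V/def2-TZVP puts the reaction energy about 7 kcal/mol lower than B3LYP-D3(BJ)/def2-SVP does, which would make it about -66 kcal/mol for this step.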